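Let us start from what the drawing shows. In `C/N=[C:1](O)/[C:7](=[N:6]/N)[NH2:9]`, C1 carries a hydroxyl group and a double bond to a nitrogen that bears a methyl group. Next to it sits C7, which holds the amino nitrogen N9 and a double bond to N6, and N6 in turn carries an amino group of its own. So both reacting carbons are surrounded by heteroatoms, and C1 and C7 are joined directly.

Now we look across to `C/N=[C:1](\O)[N:6](N)[C-:7]=[NH2+:9]`. C1 keeps its hydroxyl group and its methylated imine nitrogen, but its neighbour is now N6. The C1-N6 bond forms and the C1-C7 bond breaks, so the whole group on C1 moves from carbon to the adjacent nitrogen. C7 is left with only N6 and N9 as neighbours; it is drawn with a negative formal charge, and N9 with a positive one. C7-N6 drops to a single bond, and C7-N9 rises to a double bond.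

At the saddle point the reacting atoms C1, C7 and N6 form a ring of three atoms.

What do we want to know? How high is the climb to that three-membered arrangement, and how much does the answer move when we keep the structures and change the level? Before any energy goes on the board, we fix our convention: what follows is electronic energy at B3LYP-D3(BJ)/def2-SVP in the gas phase wherever nothing else is named, with each barrier counted from the minimum at the reactant end of the path.

On that footing we write down for the migration a barrier of 76.0 kcal/mol in electronic energy above the minimum at the reactant end of the path at B3LYP-D3(BJ)/def2-SVP in the gas phase. For the product side we note a 21.1 kcal/mol reaction energy in electronic energy between the minima at the two ends of the path at B3LYP-D3(BJ)/def2-SVP in the gas phase.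

Next we take away the dispersion term and keep everything else, and the climb comes out as a barrier of 75.7 kcal/mol in electronic energy above the minimum at the reactant end of the path at B3LYP/def2-SVP//B3LYP-D3(BJ)/def2-SVP in the gas phase. As for the correction itself, at B3LYP-D3(BJ)/def2-SVP, in electronic energy, the D3(BJ) dispersion term moves the barrier, counted from the minimum at the reactant end of the path, by 0.3 kcal/mol, which counts as about the same. Between the two ends we now have a 21.1 kcal/mol reaction energy in electronic energy between the minima at the two ends of the path at B3LYP/def2-SVP//B3LYP-D3(BJ)/def2-SVP in the gas phase.

Then we go on to the remaining level, where we find a barrier of 74.2 kcal/mol in electronic energy above the minimum at the reactant end of the path at M06-2X/def2-TZVP//B3LYP-D3(BJ)/def2-SVP in the gas phase. The product end comes with a 22.1 kcal/mol reaction energy in electronic energy between the minima at the two ends of the path at M06-2X/def2-TZVP//B3LYP-D3(BJ)/def2-SVP in the gas phase. Set against our starting point, in electronic energy in the gas phase, the change from B3LYP-D3(BJ)/def2-SVP to M06-2X/def2-TZVP//B3LYP-D3(BJ)/def2-SVP lowers the barrier, counted from the minimum at the reactant end of the path, by 1.8 kcal/mol.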